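`Fc1ccc([C@@H:3]2[CH2:6][CH:9]=[N:8]2)cc1>>Fc1ccc(/[CH:3]=[N:8]/[CH:9]=[CH2:6])cc1`

`O=[N+]([O-])c1cccc([C@@H:3]2[CH2:6][CH:9]=[N:8]2)c1>>O=[N+]([O-])c1cccc(/[CH:3]=[N:8]/[CH:9]=[CH2:6])c1`

One class holds both reactions shown: taken from left to right as drawn, either one is a four-electron ring opening of a 1-azetine.

In both the 4-fluorophenyl member and the 3-nitrophenyl member, the left-hand side holds a four-membered ring of C3, C6, C9 and N8, in which C3 carries the aryl group and one hydrogen, C6 is a methylene carbon, and C9 is doubly bonded to N8. The right-hand side of each holds an open chain of the same four atoms, running C3, N8, C9, C6, with C6 as the methylene end. C6-C3 breaks, and the ring opens. N8-C3 rises to a double bond. C6-C9 rises to a double bond. C9-N8 drops to a single bond. The one group that is changed is the aryl group on C3: a 4-fluorophenyl group in the 4-fluorophenyl member, a 3-nitrophenyl group in the 3-nitrophenyl member. On both sides of each reaction this group is bonded directly to C3, an atom whose bonds change. Within the group, the fluorine stands para to the attachment at C3, and the nitro group stands meta to it, each on the benzene ring and away from the atoms whose bonds change.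

Right-hand side less left-hand side, taken between the reactant and the product, each at its lowest located minimum: that is either member's reaction energy; the four numbers rest on the structures optimised at B3LYP-D3(BJ)/def2-SVP; neither the kind of energy nor the medium changes: each number is an electronic reaction energy in the gas phase; two reaction energies within 1.0 kcal/mol of each other are too close to call; otherwise the more negative one is named as the lower.

At M06-2X/def2-TZVP the 4-fluorophenyl member shows a reaction energy of -12.0 kcal/mol, the 3-nitrophenyl member one of -10.8 kcal/mol: a difference of 1.2 kcal/mol, and the 4-fluorophenyl member lies lower.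

The 4-fluorophenyl member has a reaction energy of -9.6 kcal/mol at ωB97M-V/def2-TZVP, the 3-nitrophenyl member one of -8.5 kcal/mol; the difference comes to 1.1 kcal/mol, and the lower value belongs to the 4-fluorophenyl member.

The 3-nitrophenyl member's reaction energy less the 4-fluorophenyl member's equals the energy of an exchange on paper, in which the 3-nitrophenyl member's reaction runs forwards and the 4-fluorophenyl member's backwards.

The shifts from M06-2X/def2-TZVP to ωB97M-V/def2-TZVP are +2.4 kcal/mol (the 4-fluorophenyl member) and +2.3 kcal/mol (the 3-nitrophenyl member); that takes the difference from +1.2 kcal/mol to +1.1 kcal/mol: a change of 0.1 kcal/mol.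

Within the class (399 counted pairs from 336 reactions), a pair's difference changes by a median of 0.2 kcal/mol, against 2.1 kcal/mol for a reaction energy alone, both as sizes; in eight pairs out of ten the change is 0.6 kcal/mol or less; of 296 pairs with a lower member at M06-2X/def2-TZVP, that member is still the lower at ωB97M-V/def2-TZVP in 273, the other one in none, and the call is too close in 23; this pair was itself counted.

Given a further pair from this class, the difference at ωB97M-V/def2-TZVP can be put equal to the one at M06-2X/def2-TZVP, a rule that is off by 0.6 kcal/mol or less eight times out of ten; of the 296 ranked pairs the ranking survives in 273; one reaction energy alone shifts by 2.1 kcal/mol in the median, at least double the 0.2 kcal/mol of a difference; the counts compare one setting with the other and give no verdict on either level.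

Held against that rule, this pair's difference changes by 0.1 kcal/mol, within the rule's 0.6 kcal/mol; at M06-2X/def2-TZVP as at ωB97M-V/def2-TZVP, the lower reaction energy belongs to the 4-fluorophenyl member.

How often such an estimate holds was counted on some computed cases of the class; for further cases it may hold less often.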